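Let's begin with the bonds you have to make and break in this step: `FC(F)[C:9]#[N+:8][S-:7].C[C:6](C)=[CH:1]c1ccoc1>>C[C:6]1(C)[S:7][N:8]=[C:9](C(F)F)[C@H:1]1c1ccoc1`. Two bonds form, C9-C1 and S7-C6. No sigma bond breaks outright, and no atom is lost: every atom of both molecules ends up in the product. What changes on the old bonds? C1-C6, drawn double on the left, drops to a single bond, and C9-N8, drawn triple on the left, is drawn double on the right. Now read the ends of the two molecules. On the left, N8 carries the formal plus charge and S7 the formal minus charge, and C9 holds the difluoromethyl group. C6 carries two methyl groups, while C1 carries one hydrogen and the oxygen-containing ring. The product holds a five-membered ring of C1, C6, S7, N8 and C9, with both formal charges gone.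

As drawn, from left to right, this step is a 1,3-dipolar cycloaddition of a nitrile sulfide to an alkene.

The saddle point and the minima on both sides were optimised at B3LYP-D3(BJ)/def2-SVP, and each other level you meet today is a single point on those geometries. So what do you ask? How high is the barrier at each level, and how far apart do the levels put it? One convention comes first: unless something else is named, an energy here is an electronic energy at B3LYP-D3(BJ)/def2-SVP in the gas phase, and a barrier is counted from the separated molecules.

Start where the geometry was found: the calculation gives a barrier in electronic energy above the separated molecules at B3LYP-D3(BJ)/def2-SVP in the gas phase that comes to 2.2 kcal/mol. Keep those geometries and take the next level, and you meet a barrier in electronic energy above the separated molecules at M06-2X/6-311+G(d,p)//B3LYP-D3(BJ)/def2-SVP in the gas phase that comes to 6.2 kcal/mol. And the remaining level? There you find a barrier in electronic energy above the separated molecules at PBE0-D3(BJ)/def2-SVP//B3LYP-D3(BJ)/def2-SVP in the gas phase that comes to 1.9 kcal/mol, and beside it stands a barrier in electronic energy above the complex of the two partners at PBE0-D3(BJ)/def2-SVP//B3LYP-D3(BJ)/def2-SVP in the gas phase that comes to 12.3 kcal/mol. The depth of the complex is no sharp number here: in a double-zeta basis close partners borrow each other's basis functions, and that lowers both the complex and the transition state by a few kcal/mol against the separated molecules.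

Now go to the other end of the path. Where does the product lie against the two starting molecules? Your first entry is a reaction energy in electronic energy between the separate, relaxed molecules of the two sides at B3LYP-D3(BJ)/def2-SVP in the gas phase that comes to -50.7 kcal/mol. Next comes a reaction energy in electronic energy between the separate, relaxed molecules of the two sides at M06-2X/6-311+G(d,p)//B3LYP-D3(BJ)/def2-SVP in the gas phase that comes to -56.5 kcal/mol. The third entry is a reaction energy in electronic energy between the separate, relaxed molecules of the two sides at PBE0-D3(BJ)/def2-SVP//B3LYP-D3(BJ)/def2-SVP in the gas phase that comes to -59.7 kcal/mol.

Back to the barrier, then. What separates each single-point level from the geometry's own? Take them in the same order. For the first, set against B3LYP-D3(BJ)/def2-SVP, M06-2X/6-311+G(d,p)//B3LYP-D3(BJ)/def2-SVP raises the barrier, counted from the separated molecules, by 4.0 kcal/mol, both in electronic energy in the gas phase. For the second, set against B3LYP-D3(BJ)/def2-SVP, PBE0-D3(BJ)/def2-SVP//B3LYP-D3(BJ)/def2-SVP moves the barrier, counted from the separated molecules, by 0.3 kcal/mol, which counts as about the same, both in electronic energy in the gas phase.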